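What sits on and next to the reacting atoms in `CC(C)[CH:2]=[C:7]=O.CC(C)[CH:5]=[C:8]=O>>CC(C)[C@@H:2]1[C:7](=O)[C@@H:5](C(C)C)[C:8]1=O`? The two molecules are one and the same ketene, drawn twice with different labels. In one molecule, C2 bears a hydrogen and an isopropyl group and is doubly bonded to C7, and C7 carries a doubly bonded oxygen and no other group. In the other molecule, C5 and C8 stand in those places.

As drawn, from left to right, this step is a [2+2] cycloaddition of two ketenes to a cyclobutane-1,3-dione.

Which new bonds join the two molecules? Two bonds form: C2-C8 and C7-C5. Each one links the isopropyl-bearing carbon of one molecule to the oxygen-bearing carbon of the other.

What becomes of the carbon-carbon double bonds of the two ketenes? C2-C7 drops to a single bond, and C5-C8 drops to a single bond.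

What does the product look like? It is a four-membered carbocycle, with C7 opposite C8 and C2 opposite C5. C7 and C8 are now ketone carbons, each with its oxygen outside the ring. C2 and C5 are drawn as stereocentres.

Barriers are heights above the separated molecules; every structure stays as optimised in the gas phase; a solvent model changes the energy alone; all barriers rest on electronic energies from B3LYP-D3(BJ)/def2-SVP.

This step has a barrier of 12.8 kcal/mol in the gas phase and one of 7.0 kcal/mol in a conductor-like polarizable continuum model of acetonitrile: the change of medium shifts the barrier by -5.8 kcal/mol.

Among the steps counted for the class, 45 in all, the shifts centre on a median of -4.7 kcal/mol, with eight of ten inside -6.5 kcal/mol to -3.3 kcal/mol; this step, itself counted, lies within that span.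

For a further step that belongs to this class, the class's rule gives that step's barrier in the conductor-like model of acetonitrile as the one in the gas phase less 4.7 kcal/mol, the margin being 1.8 kcal/mol (so far does the span reach from its median); what the margin covers is the shift's spread among the counted steps, not a model's error.

For the step at hand, 12.8 kcal/mol less 4.7 kcal/mol gives 8.1 kcal/mol, and the calculation in the conductor-like model of acetonitrile has 7.0 kcal/mol; the two lie 1.1 kcal/mol apart, inside the margin; with nothing taken off the gap would be 5.8 kcal/mol.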